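Question: what does this step do to the bonds between its labelled atoms, and how does it stand within its class?

In the drawn reaction `COC(=O)[C@@:2]12[C@H](C(=O)C(F)(F)F)C[C@@H:7]([CH:1]=[CH:6]1)[O:8][C:4]2=O>>COC(=O)[C:2]1=[CH:6][CH:1]=[CH:7]C[C@H]1C(=O)C(F)(F)F.O=[C:4]=[O:8]`, C2 on the left carries the methyl ester group and has as a neighbour the ring carbon bearing the trifluoroacetyl group, while C7 carries one hydrogen and is bonded to a ring methylene group. As drawn, from left to right, this step is a retro-Diels-Alder loss of carbon dioxide from the bicyclic adduct of a 2-pyrone and an alkene.

The reactant `COC(=O)[C@:2]12[CH:6]=[CH:1][C@H:7](C[C@H]1C(=O)C(F)(F)F)[O:8][C:4]2=O` is that bicyclic adduct. Three bridges of two atoms each join C2 and C7: C6 and C1, linked by a double bond; C4 and O8, where C4 is a carbonyl carbon and O8 is the ring oxygen; and the carbon bearing the trifluoroacetyl group with the methylene group beside C7.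

Two molecules stand on the right. Carbon dioxide, `O=[C:4]=[O:8]`, consists of C4, O8 and the carbonyl oxygen of C4. The other product, `COC(=O)C1=CC=CC[C@H]1C(=O)C(F)(F)F`, has one six-membered ring of carbon atoms with two double bonds in it.

C2-C4 breaks, and C7-O8 breaks. No bond forms between atoms that are apart in the reactant. C2-C6 rises to a double bond, and C1-C7 rises to a double bond. C6-C1 drops to a single bond. O8-C4 rises to a double bond. In the ring of the product, the double bond C2-C6 carries the methyl ester group at C2.

One set of geometries, optimised at B3LYP-D3(BJ)/def2-SVP, serves both levels; reaction energies are differences between the separate, relaxed molecules of the two sides; electronic energies in the gas phase are used throughout. The reaction energy of this step is -10.0 kcal/mol at B3LYP-D3(BJ)/def2-SVP, -17.5 kcal/mol at B3LYP-D3(BJ)/def2-TZVP; that is a shift of -7.5 kcal/mol. For this class (384 counted steps), shifts run from -7.5 kcal/mol to -6.2 kcal/mol in eight cases of ten, with a median of -6.7 kcal/mol; this step is among those counted and lies at the lower end of that span. For a further step in this class, the reaction energy at B3LYP-D3(BJ)/def2-TZVP is estimated as the one at B3LYP-D3(BJ)/def2-SVP less 6.7 kcal/mol, allowing 0.8 kcal/mol, that span's farthest reach from its median; the margin tells how well the one level can stand in for the other in this class, not how accurate either is. This step by the rule: -10.0 kcal/mol less 6.7 kcal/mol comes to -16.7 kcal/mol; at B3LYP-D3(BJ)/def2-TZVP the calculation gives -17.5 kcal/mol, 0.8 kcal/mol away, inside the margin. For steps of this kind the more reliable ωB97M-V/def2-TZVP puts the reaction energy about 8 kcal/mol higher than B3LYP-D3(BJ)/def2-TZVP does, which would make it about -10 kcal/mol for this step.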